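The forecaster could see the two structures, the bonds that change, the level and the medium; it could not see a single energy, length or bond order.

As drawn, from left to right, this step is a [2+2] cycloaddition of two ketenes to a 4-alkylidene beta-lactone (the diketene type). Partner A is `[CH2:4]=[C:2]=O`, which bears C2 and C4, and partner B is `[O:5]=[C:9]=CF`, which bears O5 and C9. Reading the drawing gives this much: C2 is the central carbon of partner A and C4 its methylene end, while C9 is the central carbon of partner B and O5 its oxygen, with the fluorine on the carbon beyond C9. The drawn product has a four-membered ring. C4-C9 forms and C2-O5 forms, in the same step. What the drawing leaves open is the shape of the saddle point and its height.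

The forecaster reasoned that C4 would act as a soft nucleophile and C9 as a strong electrophile. It argued that the fluorine should sharpen the electrophilicity at C9 and should make O5 a poorer nucleophile toward C2. The forecaster expected C4-C9 to be short at the saddle point and C2-O5 to stay long. It judged that the overall position should average an advanced carbon-carbon bond with a nascent carbon-oxygen bond, and it concluded that the transition state would be central. For the height, the forecaster reasoned that two double bonds would be disrupted and that the loss of the linear ketene shape would cost energy before bonding could compensate. It thought the fluorine should trim that barrier a little.

The first thing to establish is a yardstick for a finished bond. The product end of the path has C4-C9 measuring 1.50 Å at the product end of the path. How close have the two carbons come at the saddle point? The optimised structure shows C4-C9 measuring 1.61 Å at the transition state. The forecast of 1.85 Å for C4-C9 was 0.24 Å too long.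

The next question is the carbon-oxygen contact, where the yardstick is C2-O5 measuring 1.40 Å at the product end of the path. The same saddle point has C2-O5 measuring 2.42 Å at the transition state. The forecast of 2.35 Å for C2-O5 was 0.07 Å too short, which counts as a hit.

What can be said of the bonds beyond their lengths? By bond order is meant the Wiberg bond order in the IAO basis, by charge the IAO charge, at B3LYP-D3(BJ)/def2-SVP. How far has each forming bond come? At the saddle point the calculation finds a bond order of 0.76 for C4-C9 at the transition state and a bond order of 0.16 for C2-O5. C4-C9 has covered 75% of the way to its product bond order, and C2-O5 has covered 16% of the way to its product bond order. The two remaining bonds stand at a bond order of 1.18 for C4-C2 and a bond order of 1.42 for C9-O5. One figure for the whole saddle point is still wanted. On average the two forming bonds stand at 45% of their change in bond order. The blind forecast that the transition state would be central holds: this is a central transition state.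

How many stages does the path have? Along the path the bonds change in one stage.

That leaves the energy, and here the terms must be fixed first. What follows is electronic energy at B3LYP-D3(BJ)/def2-TZVP on geometries from B3LYP-D3(BJ)/def2-SVP in the gas phase wherever nothing else is named, with each barrier counted from the separated molecules. What does it take to bend each partner into its saddle-point shape? The electronic distortion energy of partner B at B3LYP-D3(BJ)/def2-SVP in the gas phase, 27.4 kcal/mol, is larger than that of partner A, 12.1 kcal/mol. What do the two distorted partners gain from each other? Their contact brings an electronic interaction energy of -31.0 kcal/mol between the two distorted partners at the transition state at B3LYP-D3(BJ)/def2-SVP in the gas phase. Where does the step end? The two sides stand apart by a reaction energy of -32.6 kcal/mol in electronic energy between the separate, relaxed molecules of the two sides at B3LYP-D3(BJ)/def2-TZVP//B3LYP-D3(BJ)/def2-SVP in the gas phase.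

How high is the saddle point, and how much does that height depend on the method? On the geometries optimised at B3LYP-D3(BJ)/def2-SVP, the saddle point's and those of the minima on both sides, the barrier in electronic energy above the separated molecules in the gas phase comes to 8.6 kcal/mol at B3LYP-D3(BJ)/def2-SVP, 6.7 kcal/mol at B3LYP-D3(BJ)/6-31G(d), 11.0 kcal/mol at M06-2X/def2-TZVP, 6.2 kcal/mol at PBE0-D3(BJ)/def2-TZVP and 10.6 kcal/mol at B3LYP-D3(BJ)/def2-TZVP. The blind forecast of 28.0 kcal/mol for the barrier in electronic energy above the separated molecules at B3LYP-D3(BJ)/def2-TZVP//B3LYP-D3(BJ)/def2-SVP in the gas phase was 17.4 kcal/mol too high. With the geometries unchanged, a better level, ωB97M-V/def2-TZVP, gives this step a reaction energy of -38.6 kcal/mol. ωB97M-V/def2-TZVP also gives this step a barrier of 10.6 kcal/mol, though there it is not clearly the better level.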